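`FC(F)(F)[C:2]1=[C:1](c2ccccc2)[C@@H:7]2CC[C@H:3]1[C:6]2=[O:4]`

The trifluoromethyl group sits on C2 and the phenyl group on C1, the two carbons of a double bond. C1 is joined to the bridgehead C7, and C2 is joined to the bridgehead C3. The carbonyl carbon C6 spans C3 and C7 as a one-atom bridge, and a two-carbon chain forms the third bridge. Drawn in full, the step is `FC(F)(F)[C:2]1=[C:1](c2ccccc2)[C@@H:7]2CC[C@H:3]1[C:6]2=[O:4]>>[O+:4]#[C-:6].FC(F)(F)[C:2]1=[CH:3]CC[CH:7]=[C:1]1c1ccccc1`.

The step drawn here, read from left to right, is a cheletropic loss of carbon monoxide from a cyclic ketone to a diene.

Which bonds must change? C7-C6 and C3-C6 break, C7-C1 and C2-C3 each rise to a double bond, C6-O4 rises to a triple bond, and C1-C2 drops to a single bond.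

What should these structures lead one to expect? One would expect the two bonds to C6 to break in concert. The forecaster reasoned that the phenyl group on C1 would begin to share in the developing pi system at the transition state and trim the barrier. The trifluoromethyl group on C2 should perturb the barrier only slightly. The forecaster expected the opening of the bicyclic framework and the very strong carbon-oxygen triple bond to carry the reaction energy clearly below zero. It expected the bonds given up to limit that gain.

How high is the barrier? Energies are given in electronic energy at ωB97M-V/def2-TZVP//B3LYP-D3(BJ)/def2-SVP in the gas phase, unless something else is named, and a barrier is counted from the reactant at its lowest located minimum. The climb to the saddle point comes out as a 38.3 kcal/mol barrier in electronic energy above the reactant at its lowest located minimum at ωB97M-V/def2-TZVP//B3LYP-D3(BJ)/def2-SVP in the gas phase. For the height of this climb, the blind forecast of 32.0 kcal/mol for the barrier in electronic energy above the reactant at its lowest located minimum at ωB97M-V/def2-TZVP//B3LYP-D3(BJ)/def2-SVP in the gas phase came out 6.3 kcal/mol too low.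

What does the kind of energy do to that figure? With the zero-point energy included, the calculation has a 35.6 kcal/mol barrier in electronic energy with zero-point energy above the reactant at its lowest located minimum at ωB97M-V/def2-TZVP//B3LYP-D3(BJ)/def2-SVP in the gas phase. Enthalpy brings a 36.1 kcal/mol barrier in enthalpy above the reactant at its lowest located minimum at ωB97M-V/def2-TZVP//B3LYP-D3(BJ)/def2-SVP in the gas phase. The harmonic free energy brings a 34.9 kcal/mol barrier in free energy (harmonic, 1 atm) above the reactant at its lowest located minimum at ωB97M-V/def2-TZVP//B3LYP-D3(BJ)/def2-SVP in the gas phase. Treating the low modes after Grimme yields a 35.2 kcal/mol barrier in free energy (low modes after Grimme, 1 atm) above the reactant at its lowest located minimum at ωB97M-V/def2-TZVP//B3LYP-D3(BJ)/def2-SVP in the gas phase.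

The standard state of a dissolved species is the reference concentration at which its free energy is quoted. On the molar standard state, the harmonic treatment stands at a 34.9 kcal/mol barrier in free energy (harmonic, 1 M) above the reactant at its lowest located minimum at ωB97M-V/def2-TZVP//B3LYP-D3(BJ)/def2-SVP in the gas phase. The treatment of low modes after Grimme stands at a 35.2 kcal/mol barrier in free energy (low modes after Grimme, 1 M) above the reactant at its lowest located minimum at ωB97M-V/def2-TZVP//B3LYP-D3(BJ)/def2-SVP in the gas phase.

What do other levels make of the same geometries? Keeping the structures of the saddle point and of the minima on both sides as B3LYP-D3(BJ)/def2-SVP gave them, the barrier in electronic energy above the reactant at its lowest located minimum in the gas phase is 35.7 kcal/mol at B3LYP-D3(BJ)/def2-SVP, 35.6 kcal/mol at B3LYP/6-31G(d), 35.6 kcal/mol at M06-2X/6-311+G(d,p), 42.3 kcal/mol at PBE0-D3(BJ)/def2-SVP and 38.3 kcal/mol at ωB97M-V/def2-TZVP. Level by level, set against B3LYP-D3(BJ)/def2-SVP, B3LYP/6-31G(d)//B3LYP-D3(BJ)/def2-SVP moves the barrier, counted from the reactant at its lowest located minimum, by 0.0 kcal/mol, which counts as about the same, both in electronic energy in the gas phase. Set against B3LYP-D3(BJ)/def2-SVP, M06-2X/6-311+G(d,p)//B3LYP-D3(BJ)/def2-SVP moves the barrier, counted from the reactant at its lowest located minimum, by 0.1 kcal/mol, which counts as about the same, both in electronic energy in the gas phase. Set against B3LYP-D3(BJ)/def2-SVP, PBE0-D3(BJ)/def2-SVP//B3LYP-D3(BJ)/def2-SVP raises the barrier, counted from the reactant at its lowest located minimum, by 6.6 kcal/mol, both in electronic energy in the gas phase.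

Where does the step lead? The step carries a 6.1 kcal/mol reaction energy in electronic energy between the minima at the two ends of the path at ωB97M-V/def2-TZVP//B3LYP-D3(BJ)/def2-SVP in the gas phase. The geometry's own level reports an 8.8 kcal/mol reaction energy in electronic energy between the minima at the two ends of the path at B3LYP-D3(BJ)/def2-SVP in the gas phase. The final figure is an 8.6 kcal/mol reaction energy in electronic energy between the separate, relaxed molecules of the two sides at ωB97M-V/def2-TZVP//B3LYP-D3(BJ)/def2-SVP in the gas phase. The blind forecast of -17.0 kcal/mol for the reaction energy in electronic energy between the separate, relaxed molecules of the two sides at ωB97M-V/def2-TZVP//B3LYP-D3(BJ)/def2-SVP in the gas phase came out 25.6 kcal/mol too low.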